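The question asks which bonds change in this step and where the shift of its computed barrier stands in its class. The drawing `CO[C@@H]1[C@@H](C#N)[C@H:2]2[C:8](=O)[O:9][C@@H:1]1[CH:4]=[CH:3]2>>O=[C:8]=[O:9].CO[C@@H]1[C@@H](C#N)[CH:2]=[CH:3][CH:4]=[CH:1]1` puts an ester bridge between C2 and C1, with the carbonyl carbon C8 on C2 and the ring oxygen O9 on C1, a cyano group on the ring carbon next to C2 and a methoxy group on the ring carbon next to C1. As drawn, from left to right, this step is a retro-Diels-Alder loss of carbon dioxide from the bicyclic adduct of a 2-pyrone and an alkene. The reactant is a bicycle with C1 and C2 as its bridgeheads, each carrying one hydrogen. Three bridges of two atoms join them: C8 and O9; C3 and C4; and the two carbons that bear the cyano and methoxy groups. C3 and C4 each carry one hydrogen and share a double bond. Two bonds break: C2-C8 and C1-O9. The pair C8 and O9 leaves as carbon dioxide, and O9-C8 rises to a double bond. What remains is a ring of six carbons, a cyclohexadiene: C2-C3 rises to a double bond, C4-C1 rises to a double bond, and C3-C4, between them, drops to a single bond. C1 and C2 have four neighbours in the reactant and three in the diene. The level is B3LYP-D3(BJ)/def2-SVP throughout, and the kind of energy is electronic; every structure stays as optimised in the gas phase; a solvent model changes the energy alone; the zero of every barrier is the reactant at its lowest located minimum. For this step a barrier of 33.7 kcal/mol in the gas phase stands beside one of 31.4 kcal/mol in a conductor-like polarizable continuum model of acetonitrile; that makes a shift of -2.3 kcal/mol. With 400 steps of this class counted, this change of medium moves the barrier by -1.8 kcal/mol in the median; -2.4 kcal/mol to -0.8 kcal/mol covers eight of ten steps; this step, itself counted, lies within that span. Should a further step of the class come up, the barrier in the gas phase less 1.8 kcal/mol serves as the estimate of the one in the conductor-like model of acetonitrile, plus or minus 1.0 kcal/mol (so far does the span reach from its median); the margin speaks of the shift alone and leaves open whether the continuum model is right; with 1.0 kcal/mol of margin on 1.8 kcal/mol, eight cases of ten share the sign of the shift, while its size runs from -2.4 kcal/mol to -0.8 kcal/mol. Carried out on this step, the rule gives 33.7 kcal/mol less 1.8 kcal/mol, that is 31.9 kcal/mol, and the calculation in the conductor-like model of acetonitrile has 31.4 kcal/mol, and that leaves 0.5 kcal/mol, inside the margin; had nothing been taken off, 2.3 kcal/mol would lie between the two. B3LYP-D3(BJ)/def2-SVP puts this step's gas-phase barrier too low: on the same geometries ωB97M-V/def2-TZVP gives 40.7 kcal/mol.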